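Question: which bonds change in the step `Oc1ccc2cc(-c3c(O)[c:3]([O:8][CH2:5][CH:10]=[CH2:2])[cH:7][cH:1][cH:9]3)ccc2c1O>>OC1=C(c2ccc3c(O)c(O)ccc3c2)[CH:9]=[CH:1][C@H:7]([CH2:2][CH:10]=[CH2:5])[C:3]1=[O:8]`, and how high is its barrier?

In the reactant, C3 of the benzene ring carries the oxygen O8, and O8 carries an allyl group: the methylene carbon C5, then C10, then the terminal carbon C2, with a double bond between C10 and C2. One ring neighbour of C3 is C7, which bears only hydrogen. The other ring neighbour of C3 bears a hydroxyl group. The ring carbon para to C7 bears a naphthalene ring with two hydroxyl groups of its own.

The reaction is the Claisen rearrangement of an allyl aryl ether.

Comparing the two drawn sides, C2-C7 forms and C5-O8 breaks. In the product, C7 carries the allyl group through C2. O8-C3 becomes double, C10-C5 rises to a double bond, and C1-C9 rises to a double bond. C2-C10 turns into a single bond, and C3-C7 and C7-C1 each drop to a single bond.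

From these structures the forecaster reasoned that the step should be costly, since the ring would give up its benzene character. It expected the hydroxyl group next to C3 to ease the step a little, through a contact with O8 that should persist at the transition state. It expected the aryl substituent para to C7 to help a little too, through mild conjugation. The forecaster judged that the parent phenyl allyl ether should need somewhat more energy than this substrate. The transition state was expected to have both partial bonds long. The forecaster reasoned that cleavage of C5-O8 should run ahead of formation of C2-C7.

Now the geometry. The calculation returns C5-O8 measuring 1.44 Å at the path's reactant end and C2-C7 at 1.56 Å at the path's product end. The structure between these two has lengths of 2.17 Å for C2-C7 and 2.06 Å for C5-O8 at the saddle. For the carbon-carbon contact, the guess of 2.30 Å for C2-C7 came out 0.13 Å too long. The forecast of 2.15 Å for C5-O8 was 0.09 Å too long.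

The bond orders are Wiberg values, by GFN2-xTB. The two bonds that form and break carry a C2-C7 bond order of 0.34 in the transition structure and a C5-O8 bond order of 0.33. Within the allyl group the same structure shows a C10-C5 bond order of 1.48 and a C2-C10 bond order of 1.47. The bond from C3 to O8 appears as an O8-C3 bond order of 1.40. Around the ring there are a C3-C7 bond order of 1.22, a C7-C1 bond order of 1.25 and a C1-C9 bond order of 1.60.

That leaves the energy. For the energies, the zero is the reactant-side minimum, with gas-phase electronic energy, unless noted. Geometries and energies rest on OrbMol v2, which is a neural network potential. This step has a 32.3 kcal/mol barrier. The blind guess of 36.0 kcal/mol for the barrier lay 3.7 kcal/mol too high. The step closes with a 3.8 kcal/mol reaction energy from one end of the path to the other. The barrier belongs to a single initial conformer. The potential was fitted to ωB97M-V in def2-TZVPD. The energy of the saddle point was lowered by three tenths of a kcal/mol, a correction fitted to DFT on like steps.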